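What can be trusted before any number arrives? Only the drawing, so start there: `C[C:7](=O)[O:5]/[CH:8]=[CH:4]\[C:3](c1ccc([N+](=O)[O-])cc1)=[O:6]>>C[C:7](=O)[O:6]/[C:3](c1ccc([N+](=O)[O-])cc1)=[CH:4]\[CH:8]=[O:5]`. On the left, C7 is the carbonyl carbon of an acetyl group and is bonded to O5. O5 sits on C8, a carbon with one hydrogen, and C8 is double-bonded to C4. C4 is joined to C3, which carries O6 as a ketone oxygen and also bears a nitrophenyl ring. On the right, the acetyl group stands on O6, and C8 carries O5 as an aldehyde oxygen. So O6-C7 forms and O5-C7 breaks. In the same drawing, C3-C4 rises to a double bond and C8-O5 rises to a double bond, while C4-C8 and O6-C3 each drop to a single bond.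

As drawn, from left to right, this step is a 1,5-shift of an acyl group between the two oxygens of an enol ester of a 1,3-dicarbonyl compound.

The saddle point and the minima on both sides were optimised at B3LYP-D3(BJ)/def2-SVP, and every other level here is a single point on those geometries. Two things have to be known. How far does the barrier depend on the level? And how high is it at each one?

What follows is electronic energy at B3LYP-D3(BJ)/def2-SVP in the gas phase wherever nothing else is named, with each barrier counted from the reactant at its lowest located minimum.

Begin with a change of basis set alone, and ask what it does to the barrier. For the first single point, in electronic energy in the gas phase, the change from B3LYP-D3(BJ)/def2-SVP to B3LYP-D3(BJ)/6-31G(d)//B3LYP-D3(BJ)/def2-SVP moves the barrier, counted from the reactant at its lowest located minimum, by 0.1 kcal/mol, which counts as about the same. What of the other basis set? Here, in electronic energy in the gas phase, the change from B3LYP-D3(BJ)/def2-SVP to B3LYP-D3(BJ)/def2-TZVP//B3LYP-D3(BJ)/def2-SVP moves the barrier, counted from the reactant at its lowest located minimum, by 0.6 kcal/mol, which counts as about the same. Now change the functional and keep the basis set: in electronic energy in the gas phase, the change from B3LYP-D3(BJ)/def2-SVP to PBE0-D3(BJ)/def2-SVP//B3LYP-D3(BJ)/def2-SVP moves the barrier, counted from the reactant at its lowest located minimum, by 1.0 kcal/mol, which counts as about the same. The last level differs from the geometry's own in both functional and basis set, and there, in electronic energy in the gas phase, the change from B3LYP-D3(BJ)/def2-SVP to ωB97X-D/def2-TZVP//B3LYP-D3(BJ)/def2-SVP raises the barrier, counted from the reactant at its lowest located minimum, by 4.3 kcal/mol.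

Those are shifts, and a sceptic wants the barriers themselves. Level by level, the barrier in electronic energy above the reactant at its lowest located minimum in the gas phase, always with the saddle point and the minima on both sides as optimised at B3LYP-D3(BJ)/def2-SVP, comes to 13.5 kcal/mol at B3LYP-D3(BJ)/def2-SVP, 13.4 kcal/mol at B3LYP-D3(BJ)/6-31G(d), 14.1 kcal/mol at B3LYP-D3(BJ)/def2-TZVP, 14.5 kcal/mol at PBE0-D3(BJ)/def2-SVP and 17.8 kcal/mol at ωB97X-D/def2-TZVP.

One question remains: what separates the two sides of the step? The geometry's own level gives a 1.4 kcal/mol reaction energy in electronic energy between the separate, relaxed molecules of the two sides at B3LYP-D3(BJ)/def2-SVP in the gas phase. The first single point has a 1.7 kcal/mol reaction energy in electronic energy between the separate, relaxed molecules of the two sides at B3LYP-D3(BJ)/6-31G(d)//B3LYP-D3(BJ)/def2-SVP in the gas phase. With the other basis set the answer is a 2.1 kcal/mol reaction energy in electronic energy between the separate, relaxed molecules of the two sides at B3LYP-D3(BJ)/def2-TZVP//B3LYP-D3(BJ)/def2-SVP in the gas phase. The change of functional brings a 2.3 kcal/mol reaction energy in electronic energy between the separate, relaxed molecules of the two sides at PBE0-D3(BJ)/def2-SVP//B3LYP-D3(BJ)/def2-SVP in the gas phase. The last level stands at a 3.3 kcal/mol reaction energy in electronic energy between the separate, relaxed molecules of the two sides at ωB97X-D/def2-TZVP//B3LYP-D3(BJ)/def2-SVP in the gas phase.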